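The bonds in `Cl[C:8][CH2:9]c1ccco1>>Cl/[CH:8]=[CH:9]/c1ccco1`: H9-C8 forms, H9-C9 breaks, C9-C8 rises to a double bond. I read that as one hydrogen moving between two neighbouring carbons. Now I set it beside `FC(F)(F)[CH2:9][C:8][Cl:7]>>FC(F)(F)/[CH:9]=[CH:8]/[Cl:7]`. H9 moves from C9 to C8 there too, and C8 again carries the chlorine. The one change is the group on C9: 2-furyl in one member, trifluoromethyl in the other. I fix its position before anything else. The group sits directly on C9, a reacting atom, the carbon whose bond to H9 breaks. C8, the carbon that takes up H9, is its neighbour.

I write down what is open. How high is the barrier in each member? How long is H9-C9 at each saddle point, and how long is H9-C8? What charge sits on the reacting atoms? Where does each step end?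

I start with the barrier. Unless something else is named, an energy here is an electronic energy at ωB97M-V/def2-TZVP on geometries from B3LYP-D3(BJ)/def2-SVP in the gas phase, and a barrier is counted from the reactant at its lowest located minimum. In the calculation, going from the 2-furyl member to the trifluoromethyl member raises the barrier in electronic energy above the reactant at its lowest located minimum at ωB97M-V/def2-TZVP//B3LYP-D3(BJ)/def2-SVP in the gas phase by 7.4 kcal/mol, from 8.6 kcal/mol to 16.0 kcal/mol.

Now the saddle points, one member beside the other. By bond order is meant the Wiberg bond order in the IAO basis, by charge the IAO charge, at B3LYP-D3(BJ)/def2-SVP. As for the position on the path, the transition state is central in both members.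

I take H9-C9 now, the bond on the carbon that bears the group. The optimised structures have H9-C9 measuring 1.28 Å at the transition state of the 2-furyl member and H9-C9 measuring 1.31 Å at the transition state of the trifluoromethyl member. Then H9-C8, on the neighbouring carbon. Here I find H9-C8 measuring 1.36 Å at the transition state of the 2-furyl member and H9-C8 measuring 1.33 Å at the transition state of the trifluoromethyl member.

I go through each member by itself. How do its two bonds compare? H9-C9 at the transition state of the 2-furyl member, 1.28 Å, is shorter than H9-C8, 1.36 Å. In the other member, H9-C8 at the transition state of the trifluoromethyl member, 1.33 Å, and H9-C9, 1.31 Å, are about the same.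

On to charge, beginning at C9, where the group sits. The charge on C9 at the transition state of the trifluoromethyl member, -0.18 e, is more negative than that at the transition state of the 2-furyl member, -0.15 e. Then C8, the carbon that receives the hydrogen. The charge on C8 at the transition state of the trifluoromethyl member, -0.24 e, is more positive than that at the transition state of the 2-furyl member, -0.28 e. Then H9, the atom in transit. The charge on H9 at the transition state of the 2-furyl member, 0.25 e, and that at the transition state of the trifluoromethyl member, 0.25 e, are about the same.

Where does each step end? I look at the products, `Cl/[CH:8]=[CH:9]/c1ccco1` and `FC(F)(F)/[CH:9]=[CH:8]/[Cl:7]`. Each is drawn with a C9-C8 double bond. For the whole step, the reaction energy in electronic energy between the separate, relaxed molecules of the two sides at ωB97M-V/def2-TZVP//B3LYP-D3(BJ)/def2-SVP in the gas phase for the 2-furyl member, -61.7 kcal/mol, is lower than that for the trifluoromethyl member, -57.5 kcal/mol.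

I take one more look at the two barriers: the barrier in electronic energy above the reactant at its lowest located minimum at B3LYP-D3(BJ)/def2-SVP in the gas phase for the trifluoromethyl member, 15.7 kcal/mol, is higher than that for the 2-furyl member, 8.3 kcal/mol.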